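`O=C(C(F)(F)F)[C:1]([CH:2]=[C:4]=[O:10])=[O:5].C[C:3](C(F)(F)F)=[O:8]>>C[C@@:3]1(C(F)(F)F)[O:5][C:1](C(=O)C(F)(F)F)=[CH:2][C:4](=[O:10])[O:8]1`

`Clc1ccc([C:1]([CH:2]=[C:4]=[O:10])=[O:5])cc1.C[C:3](C(F)(F)F)=[O:8]>>C[C@@:3]1(C(F)(F)F)[O:5][C:1](c2ccc(Cl)cc2)=[CH:2][C:4](=[O:10])[O:8]1`

The two reactions shown share their class: either one, taken from left to right as drawn, is a [4+2] cycloaddition of an alpha-oxoketene with a carbonyl compound to a 1,3-dioxin-4-one.

Both reactions have the same partner on the left-hand side, the ketone `C[C:3](=[O:8])C(F)(F)F`, whose carbonyl group joins C3 to O8 and whose C3 bears a methyl group and a trifluoromethyl group. Both also share the chain of the other left-hand molecule: O10 on C4, C4 on C2 and C2 on C1, with C1 carrying the carbonyl oxygen O5. In the trifluoroacetyl member that molecule is `[O:10]=[C:4]=[CH:2][C:1](=[O:5])C(=O)C(F)(F)F`; in the 4-chlorophenyl member it is `[O:10]=[C:4]=[CH:2][C:1](=[O:5])c1ccc(Cl)cc1`. The right-hand side is a single molecule in each case, `C[C@:3]1(C(F)(F)F)[O:8][C:4](=[O:10])[CH:2]=[C:1](C(=O)C(F)(F)F)[O:5]1` for the trifluoroacetyl member and `C[C@:3]1(C(F)(F)F)[O:8][C:4](=[O:10])[CH:2]=[C:1](c2ccc(Cl)cc2)[O:5]1` for the 4-chlorophenyl member, built on a six-membered ring of C3, O5, C1, C2, C4 and O8. That ring holds two bonds that the left-hand side lacks: O5-C3 and C4-O8. No link between two atoms is gone. Four drawn bonds change their order instead: O5-C1, C3-O8 and C2-C4 each drop to a single bond, and C1-C2 rises to a double bond. The one group that is changed sits on C1: the trifluoroacetyl group in the trifluoroacetyl member, the 4-chlorophenyl group in the 4-chlorophenyl member. On the left-hand side C1 is the carbonyl carbon that holds O5; on the right-hand side it is the ring carbon between O5 and C2. On each side the group stands directly on an atom whose bonds change.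

Neither the kind of energy nor the medium changes: each number is an electronic reaction energy in the gas phase; right-hand side less left-hand side, taken between the separate, relaxed molecules of the two sides: that is either member's reaction energy; the four numbers rest on the structures optimised at B3LYP-D3(BJ)/def2-SVP; which member has the lower, that is the more negative, reaction energy is said only for differences above 1.0 kcal/mol.

Taken at B3LYP/def2-SVP, the reaction energy is -23.0 kcal/mol in the trifluoroacetyl member's case and -26.3 kcal/mol in the 4-chlorophenyl member's, so that the 4-chlorophenyl member lies 3.3 kcal/mol lower.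

The reaction energies at B3LYP-D3(BJ)/def2-SVP are -29.6 kcal/mol (the trifluoroacetyl member) and -33.3 kcal/mol (the 4-chlorophenyl member); the difference comes to 3.7 kcal/mol, and the lower value belongs to the 4-chlorophenyl member.

Subtracting the trifluoroacetyl member's reaction energy from the 4-chlorophenyl member's gives the energy of a formal exchange: the 4-chlorophenyl member's reaction forwards, the trifluoroacetyl member's backwards.

The trifluoroacetyl member's reaction energy shifts by -6.6 kcal/mol between B3LYP/def2-SVP and B3LYP-D3(BJ)/def2-SVP; the 4-chlorophenyl member's shifts by -7.0 kcal/mol; the difference reads -3.3 kcal/mol at B3LYP/def2-SVP and -3.7 kcal/mol at B3LYP-D3(BJ)/def2-SVP and so changes by 0.4 kcal/mol.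

For this class the count runs over 824 pairs, which draw on 468 reactions: this change of level shifts a reaction energy by 5.6 kcal/mol and the difference within a pair by 0.5 kcal/mol, median sizes; in eight pairs out of ten the difference changes by at most 1.1 kcal/mol; a lower member is named at B3LYP/def2-SVP in 568 pairs; at B3LYP-D3(BJ)/def2-SVP that member stays lower in 499, gives way in 1, and the call is too close in 68; this pair is part of that count.

If a further pair from the class is to be judged, the difference at B3LYP/def2-SVP serves as the estimate at B3LYP-D3(BJ)/def2-SVP, to within 1.1 kcal/mol eight times out of ten; the ranking is kept in 499 of 568 ranked pairs; the 0.5 kcal/mol of a difference compares with 5.6 kcal/mol for a reaction energy on its own: at least double; the counts compare one setting with the other and give no verdict on either level.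

In this pair the difference changes by 0.4 kcal/mol, within the rule's 1.1 kcal/mol; and the 4-chlorophenyl member keeps the lower reaction energy from B3LYP/def2-SVP to B3LYP-D3(BJ)/def2-SVP.

How often such an estimate holds was counted on some computed cases of the class; for further cases it may hold less often.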